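The reaction `C/[CH:5]=[CH:8]\[CH:1]=[CH2:7].CCC/[CH:6]=[N:4]/C>>CCC[C@H:6]1[CH2:7][CH:1]=[CH:8][C@H:5](C)[N:4]1C` puts a methyl group on C5, one end of the diene, and leaves C7, the other end, an unsubstituted methylene. In the heterodienophile, C6 carries a propyl group and N4 carries a methyl group. As drawn, from left to right, this step is a hetero-Diels-Alder reaction of a diene with a heterodienophile. C7-C6 is a new bond, and C5-N4 is a new bond, so a six-membered ring closes in the product. In the drawing, C6-N4 drops to a single bond, C7-C1 drops to a single bond, C8-C5 drops to a single bond, and C1-C8 rises to a double bond. The product has N4 between C5 and C6, both drawn as stereocentres, and its ring keeps one carbon-carbon double bond. At the transition state the reacting atoms form a ring of six atoms, and the arrangement is endo, with propyl as the reference group.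

The word barrier covers several numbers for this one saddle point. How high does the saddle point stand? What becomes of that height when zero-point energy, enthalpy and free energy enter, and what do the treatment of low modes and the standard state do to it?

Here the level is ωB97M-V/def2-TZVP//B3LYP-D3(BJ)/def2-SVP in the gas phase, energies are told in electronic energy and a barrier is measured from the separated molecules, save where something else is named. The calculation begins with a 35.1 kcal/mol barrier above the separated molecules, in electronic energy at ωB97M-V/def2-TZVP//B3LYP-D3(BJ)/def2-SVP in the gas phase. Zero-point energy is the first correction: going from electronic energy to electronic energy with zero-point energy at B3LYP-D3(BJ)/def2-SVP in the gas phase raises the barrier, counted from the separated molecules, by 2.1 kcal/mol. The step then carries a 37.2 kcal/mol barrier above the separated molecules, in electronic energy with zero-point energy at ωB97M-V/def2-TZVP//B3LYP-D3(BJ)/def2-SVP in the gas phase. Enthalpy is the next kind of energy, and here the step has a 36.2 kcal/mol barrier above the separated molecules, in enthalpy at ωB97M-V/def2-TZVP//B3LYP-D3(BJ)/def2-SVP in the gas phase. Free energy comes next: going from electronic energy to free energy (harmonic, 1 atm) at B3LYP-D3(BJ)/def2-SVP in the gas phase raises the barrier, counted from the separated molecules, by 15.9 kcal/mol. As a barrier, the calculation places this at a 51.0 kcal/mol barrier above the separated molecules, in free energy (harmonic, 1 atm) at ωB97M-V/def2-TZVP//B3LYP-D3(BJ)/def2-SVP in the gas phase. With the low modes treated after Grimme, the step has a 51.4 kcal/mol barrier above the separated molecules, in free energy (low modes after Grimme, 1 atm) at ωB97M-V/def2-TZVP//B3LYP-D3(BJ)/def2-SVP in the gas phase.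

The standard state fixes the reference concentration of every dissolved species, the amount per volume at which its free energy is stated, in place of a reference pressure. With that reference, going from electronic energy to free energy (harmonic, 1 M) at B3LYP-D3(BJ)/def2-SVP in the gas phase raises the barrier, counted from the separated molecules, by 14.0 kcal/mol. The harmonic treatment arrives at a 49.1 kcal/mol barrier above the separated molecules, in free energy (harmonic, 1 M) at ωB97M-V/def2-TZVP//B3LYP-D3(BJ)/def2-SVP in the gas phase. For the low modes after Grimme, going from electronic energy to free energy (low modes after Grimme, 1 M) at B3LYP-D3(BJ)/def2-SVP in the gas phase raises the barrier, counted from the separated molecules, by 14.4 kcal/mol. That treatment arrives at a 49.5 kcal/mol barrier above the separated molecules, in free energy (low modes after Grimme, 1 M) at ωB97M-V/def2-TZVP//B3LYP-D3(BJ)/def2-SVP in the gas phase.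

The step shows a reaction energy that comes to -25.4 kcal/mol between the minima at the two ends of the path, in electronic energy at B3LYP-D3(BJ)/def2-SVP in the gas phase. The same step shows a reaction energy that comes to -27.6 kcal/mol between the minima at the two ends of the path, in electronic energy at ωB97M-V/def2-TZVP//B3LYP-D3(BJ)/def2-SVP in the gas phase.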